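The first thing the forecaster thought of on seeing these structures was the leaving group: `C[C:9](=O)[O:4][N-:6][C:5](=[O:2])[c:7]1ccoc1>>C[C:9](=O)[O-:4].c1c[c:7]([N:6]=[C:5]=[O:2])co1`.

As drawn, from left to right, this step is a Lossen rearrangement of an O-acyl hydroxamate anion to an isocyanate and a carboxylate ion.

Let us read the left side slowly, the way we would with a marker in hand. N6 bears the negative charge and is bonded to two neighbours: O4 of the acetoxy group on one side, the carbonyl carbon C5 on the other. O4 is bonded in turn to the acetyl carbon C9. C5 holds its carbonyl oxygen O2 and is joined to the furan ring through the ring carbon C7. Now the right side. O4 and C9 belong to the acetate, and the ring carbon C7 is bonded to N6, which is joined to C5 in the isocyanate. So three drawn changes go on the board: C7-N6 forms, C7-C5 breaks and N6-O4 breaks.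

The forecaster reasoned that acetate would leave readily and that N6-O4 would be easy to break. It pictured C7 bridging C5 and N6 during the shift. It argued that the furan ring should stabilise the partial positive character of that migrating carbon. The forecaster thought the anionic nitrogen should push electron density toward the migration origin. The forecaster concluded that all of this should keep the barrier down. For the geometry, the forecaster expected C7-C5 to be stretched yet unbroken and the new C7-N6 bond to be still long. It reasoned that neither bond should be close to complete, and that the transition state should be central along the path.

Now we turn to the calculation, and we take the questions one at a time. It locates a saddle point with a single imaginary frequency of 487i cm-1. How long is each changing bond there? For the bond between the ring and the carbonyl carbon, we write down C7-C5 measuring 1.50 Å at the reactant end of the path and then C7-C5 measuring 1.58 Å at the transition state. The forecast of 1.80 Å for C7-C5 is 0.22 Å longer than the calculated value.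

Next is the new carbon-nitrogen bond. The path ends with C7-N6 measuring 1.38 Å at the product end of the path, and we set beside it C7-N6 measuring 1.88 Å at the transition state. The forecast of 2.00 Å for C7-N6 is 0.12 Å longer than the calculated value and counts as a hit.

For the nitrogen-oxygen bond we have N6-O4 measuring 1.45 Å at the reactant end of the path and then N6-O4 measuring 2.17 Å at the transition state.

Let us add bond orders and charges to the board, and the charges are IAO charges and the bond orders are of Wiberg's kind, in the IAO basis, at B3LYP-D3(BJ)/ma-def2-SVP (with p functions on hydrogen). The three bonds in play stand with a bond order of 0.39 for C7-N6 at the transition state, a bond order of 0.70 for C7-C5 and a bond order of 0.24 for N6-O4. Around them we read a bond order of 1.62 for C5-N6, a bond order of 1.57 for C5-O2 and a bond order of 1.40 for C9-O4. The departing oxygen O4 carries a charge of -0.28 e on O4 at the reactant end of the path and then a charge of -0.59 e on O4 at the transition state.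

How far has each bond come? In terms of progress, C7-N6 has made 36% of its change in bond order, and C7-C5 has made 29% of its change in bond order. N6-O4 has made 74% of its change in bond order. The three forming and breaking bonds have made 46% of their change in bond order on average. The blind forecast that the transition state would be central holds: the saddle point is central.

Comparing the bonds one by one, at the transition state, N6-O4 is further along than C7-N6, and N6-O4 is further along than C7-C5 at the transition state. Along the path the bonds change in one stage.

What does the motion across the saddle point look like? N6-O4 makes up 48% of the stretching of the three forming and breaking bonds in the imaginary mode, and C7-N6 makes up 47% of the stretching of the three forming and breaking bonds in the imaginary mode. C7-C5 makes up 5% of the stretching of the three forming and breaking bonds in the imaginary mode.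

That leaves the energies. Here barriers are counted from the minimum at the reactant end of the path; unless something else is named they are given in electronic energy, in a conductor-like polarizable continuum model of water, at ωB97M-V/def2-TZVP//B3LYP-D3(BJ)/ma-def2-SVP (with p functions on hydrogen); the geometries were optimised in that medium too. The step as a whole comes with a -25.8 kcal/mol reaction energy in electronic energy between the minima at the two ends of the path at ωB97M-V/def2-TZVP//B3LYP-D3(BJ)/ma-def2-SVP (with p functions on hydrogen) in a conductor-like polarizable continuum model of water. Last comes the climb, and the calculation gives a barrier of 31.7 kcal/mol in electronic energy above the minimum at the reactant end of the path at ωB97M-V/def2-TZVP//B3LYP-D3(BJ)/ma-def2-SVP (with p functions on hydrogen) in a conductor-like polarizable continuum model of water. The blind forecast of 21.0 kcal/mol for the barrier in electronic energy above the minimum at the reactant end of the path at ωB97M-V/def2-TZVP//B3LYP-D3(BJ)/ma-def2-SVP (with p functions on hydrogen) in a conductor-like polarizable continuum model of water lies 10.7 kcal/mol under the calculated value.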